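In `COC(=O)[C:7]1=[C:8](C2CCC2)[N:2](C)[C:6](=[O:5])[C:9]1=[O:4]>>COC(=O)[C:7](/[C:8](C1CCC1)=[N:2]/C)=[C:9]=[O:4].[C-:6]#[O+:5]`, what happens to N2-C6 and C6-C9, and how far does the barrier of this step move between two kinds of calculation?

The step drawn here, read from left to right, is a loss of carbon monoxide from a pyrrole-2,3-dione to an imidoylketene.

Let us take the bonds one at a time. N2-C6 breaks and C6-C9 breaks: these are the two bonds lost, and both belong to C6. No bond forms between atoms that are apart in the reactant; every other change concerns a bond between atoms already joined.

Now look at the reactant, `COC(=O)[C:7]1=[C:8](C2CCC2)[N:2](C)[C:6](=[O:5])[C:9]1=[O:4]`. Its five-membered ring runs through N2, C6, C9, C7 and C8 and back to N2. Two neighbouring carbonyl carbons sit in this ring: C6 carries O5 and is bonded to N2, while C9 carries O4 and is bonded to C7. C7 and C8 share the carbon-carbon double bond of the ring. Outside the ring, N2 bears a methyl group, C7 bears the methyl ester group, and C8 bears a cyclobutyl group, a four-membered carbon ring attached through one of its carbons. No ring atom carries a hydrogen.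

With both of its ring bonds broken, C6 leaves with O5 as carbon monoxide, `[C-]#[O+]`, drawn with a triple bond between the two atoms. What remains is the open chain `C/[N:2]=[C:8](/[C:7](=[C:9]=[O:4])C(=O)OC)C1CCC1`. N2-C8 rises to a double bond, C7-C8 drops to a single bond, and C9-C7 rises to a double bond. C9-O4 is drawn double on both sides of the arrow, and C9 now has double bonds to both C7 and O4.

Electronic energies in the gas phase, barriers from the reactant at its lowest located minimum; both levels on geometries from B3LYP-D3(BJ)/def2-SVP.

The barrier of this step: 47.5 kcal/mol at B3LYP-D3(BJ)/def2-SVP; 42.4 kcal/mol at B3LYP-D3(BJ)/def2-TZVP; the move, -5.1 kcal/mol.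

Eight of ten of the 125 steps of its class computed alike show a move between -5.6 kcal/mol and -4.6 kcal/mol, with a median of -5.1 kcal/mol: this step lies inside that span.

Add the class's median to a barrier at B3LYP-D3(BJ)/def2-SVP: in eight of ten or more of these steps the sum lay within 0.5 kcal/mol of the barrier at B3LYP-D3(BJ)/def2-TZVP; on a next step of the class allow for as much.

For this step too the sum came within the allowance: 42.4 kcal/mol, 0.0 kcal/mol from its barrier at B3LYP-D3(BJ)/def2-TZVP; with nothing added the two barriers lie 5.1 kcal/mol apart; this step is one of the 125 steps counted.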